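I take the bonds from the drawing: `CO[C:8]1=[N:1][C@H:5](C2CCC2)[CH2:6]1>>CO[C:8](/[N:1]=[CH:5]/C1CCC1)=[CH2:6]`. C6-C5 breaks. C6-C8 rises to a double bond. N1-C5 rises to a double bond. C8-N1 drops to a single bond. The methoxy group stays on C8, and the cyclobutyl group stays on C5. The step drawn here, read from left to right, is a four-electron ring opening of a 1-azetine.

Now my questions. How high is the saddle point? Does that number stay put when I change the kind of energy? Does it stay put when I change the level on the same geometries? What does a continuum medium do to it? I fix my convention before I touch a number. Energies are given in electronic energy at ωB97M-V/def2-TZVP//B3LYP-D3(BJ)/def2-SVP in the gas phase, unless something else is named, and a barrier is counted from the reactant at its lowest located minimum.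

I start with the bare electronic energy, and the calculation finds a barrier in electronic energy above the reactant at its lowest located minimum at ωB97M-V/def2-TZVP//B3LYP-D3(BJ)/def2-SVP in the gas phase that comes to 38.6 kcal/mol. I go through the kinds of energy one at a time. Zero-point energy comes next, and I note a barrier in electronic energy with zero-point energy above the reactant at its lowest located minimum at ωB97M-V/def2-TZVP//B3LYP-D3(BJ)/def2-SVP in the gas phase that comes to 36.6 kcal/mol. For enthalpy I note a barrier in enthalpy above the reactant at its lowest located minimum at ωB97M-V/def2-TZVP//B3LYP-D3(BJ)/def2-SVP in the gas phase that comes to 36.7 kcal/mol. The harmonic free energy brings a barrier in free energy (harmonic, 1 atm) above the reactant at its lowest located minimum at ωB97M-V/def2-TZVP//B3LYP-D3(BJ)/def2-SVP in the gas phase that comes to 36.0 kcal/mol.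

The treatment after Grimme places each vibration's entropy between that of a harmonic oscillator and that of a free rotor, the softer the vibration the closer to the rotor, while zero-point energy and enthalpy stay harmonic. With it I get a barrier in free energy (low modes after Grimme, 1 atm) above the reactant at its lowest located minimum at ωB97M-V/def2-TZVP//B3LYP-D3(BJ)/def2-SVP in the gas phase that comes to 36.3 kcal/mol.

The standard state is next. The harmonic route brings a barrier in free energy (harmonic, 1 M) above the reactant at its lowest located minimum at ωB97M-V/def2-TZVP//B3LYP-D3(BJ)/def2-SVP in the gas phase that comes to 36.0 kcal/mol. The route after Grimme brings a barrier in free energy (low modes after Grimme, 1 M) above the reactant at its lowest located minimum at ωB97M-V/def2-TZVP//B3LYP-D3(BJ)/def2-SVP in the gas phase that comes to 36.3 kcal/mol.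

That finishes the kinds of energy. I move on to the level and leave the geometries alone. With the saddle point and the minima on both sides kept as optimised at B3LYP-D3(BJ)/def2-SVP, the barrier in electronic energy above the reactant at its lowest located minimum in the gas phase comes to 35.4 kcal/mol at B3LYP-D3(BJ)/def2-SVP, 35.8 kcal/mol at B3LYP-D3(BJ)/6-31G(d), 33.3 kcal/mol at B3LYP-D3(BJ)/def2-TZVP, 38.5 kcal/mol at M06-2X/def2-TZVP and 38.6 kcal/mol at ωB97M-V/def2-TZVP. I compare each one with the level of the geometry. Staying with one functional, going from B3LYP-D3(BJ)/def2-SVP to B3LYP-D3(BJ)/6-31G(d)//B3LYP-D3(BJ)/def2-SVP, in electronic energy in the gas phase, moves the barrier, counted from the reactant at its lowest located minimum, by 0.4 kcal/mol, which counts as about the same. With that functional again, going from B3LYP-D3(BJ)/def2-SVP to B3LYP-D3(BJ)/def2-TZVP//B3LYP-D3(BJ)/def2-SVP, in electronic energy in the gas phase, lowers the barrier, counted from the reactant at its lowest located minimum, by 2.1 kcal/mol. Changing the functional, going from B3LYP-D3(BJ)/def2-SVP to M06-2X/def2-TZVP//B3LYP-D3(BJ)/def2-SVP, in electronic energy in the gas phase, raises the barrier, counted from the reactant at its lowest located minimum, by 3.0 kcal/mol.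

The medium comes last, and I take one solvent at a time. For the first solvent, going from the gas phase to a conductor-like polarizable continuum model of acetonitrile at B3LYP-D3(BJ)/def2-SVP, in electronic energy, moves the barrier, counted from the reactant at its lowest located minimum, by 0.1 kcal/mol, which counts as about the same, and going from the gas phase to the SMD (solvation model based on density) continuum model of acetonitrile at B3LYP-D3(BJ)/def2-SVP, in electronic energy, moves the barrier, counted from the reactant at its lowest located minimum, by 0.7 kcal/mol, which counts as about the same. For the second solvent, going from the gas phase to a conductor-like polarizable continuum model of toluene at B3LYP-D3(BJ)/def2-SVP, in electronic energy, moves the barrier, counted from the reactant at its lowest located minimum, by 0.1 kcal/mol, which counts as about the same, and going from the gas phase to the SMD (solvation model based on density) continuum model of toluene at B3LYP-D3(BJ)/def2-SVP, in electronic energy, moves the barrier, counted from the reactant at its lowest located minimum, by 0.7 kcal/mol, which counts as about the same.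

That leaves the far end of the step, the open chain with its two new double bonds. I find a 2.4 kcal/mol reaction energy in electronic energy between the minima at the two ends of the path at B3LYP-D3(BJ)/def2-SVP in the gas phase. I also find a 7.3 kcal/mol reaction energy in electronic energy between the minima at the two ends of the path at ωB97M-V/def2-TZVP//B3LYP-D3(BJ)/def2-SVP in the gas phase.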